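You begin with the bonds that change, and here is the step that carries them: `[Rh+2:3]<-1<-2<-3<-4([O:2]C(=[O:4])C)(<-[n:5]5c6n(c(cc5-c5[cH:6]cccc5)=O)cc(-c5ccccc5O)cc6)<-[c]5(C)[c]4([c]3(C)[c]2(C)[c-]15C)C>>[Rh+2:3]<-1<-2<-3<-4<-5(<-[c-]6([c]4([c]1([c]2(C)[c]63C)C)C)C)([c:6]1ccccc1-c1[n:5]5c2ccc(-c3c(cccc3)O)cn2c(=O)c1)<-[O:2]=C(C)[OH:4]`
As drawn, Rh3-C6 and H6-O4 form, and C6-H6 breaks. What happens here is a metalation of an aromatic carbon by rhodium, with the proton passed to a bound carboxylate. How do you read the marks around rhodium? Arrows in the drawing mark ligand atoms that lend electrons to the metal, and arrows from neighbouring carbons stand together for one side-on hold. The neural network potential OrbMol v2 gave both energies and geometries.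

What sits on the metal? The ligands on Rh3 at the start include pentamethylcyclopentadienyl and acetate. The acetate holds Rh3 through O2, and its other oxygen, O4, is the carbonyl oxygen, pointing away from the metal in the drawing. The remaining ligand atom is N5, a ring nitrogen of a fused system: two six-membered rings sharing a carbon-nitrogen bond, with a carbonyl group in the ring that contains N5. The carbon beside N5 carries a phenyl ring, and C6 is an ortho carbon of that phenyl ring, with H6 attached. The other ring of the fused pair carries a second phenyl ring with a hydroxyl group at its ortho position, and that whole group stays untouched in both drawings.

Now for what the drawing leaves open. Where is C6 before the step begins? At the start C6 is within reach of Rh3, a contact that is not drawn. What charge do you count for the whole complex? The complex is a singly charged cation, taken without a counterion.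

Count the ring that the new bond closes: Rh3, N5, the carbon beside it, the first phenyl carbon and C6, five atoms in all. The acetate ends as acetic acid, attached to the metal through O2.

Now follow the atoms through the three points. Rh3-C6 moves from 2.57 Å through 2.21 Å at the top of the barrier to 2.03 Å. How does the hydrogen travel? In the starting form C6-H6 is 1.10 Å, at the top of the barrier 1.34 Å. H6-O4 runs from 1.32 Å at the top of the barrier to 0.98 Å in the final form. The angle C6-H6-O4 is 166° at the top of the barrier. What do the other two ligand atoms do? In the starting form Rh3-O2 is 2.05 Å, at the top of the barrier 2.10 Å, in the final form 2.18 Å. Rh3-N5 is 2.13 Å in the starting form, 2.11 Å at the top of the barrier and 2.10 Å in the final form. And the angles at rhodium? At the top of the barrier the angle N5-Rh3-C6 is 76°, in the final form 78°, and the angle O2-Rh3-C6 measures 101° at the top of the barrier.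

What about the energies? OrbMol v2 approximates ωB97M-V/def2-TZVPD, and a small network trained at that level on like steps corrected its electronic energies. Zero-point energy is left out of the electronic energies, and a hydrogen moves in this step. The barrier starts from the form with one free carboxylate arm, not from the chelate. Gas-phase electronic energy is meant, counted from the first minimum. You climb a barrier of 6.8 kcal/mol. One initial conformer underlies the barrier. Counted from the start, the final form is 8.6 kcal/mol lower, which leaves a return barrier of 15.4 kcal/mol. The other steps of the cycle were not computed.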